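Question: in the step `C[C@H](c1ccoc1)[CH:9]=[O+:2][BH3-:1]>>C[C@H](c1ccoc1)[CH2:9][O:2][BH2:1]`, how high is the barrier, how long are the two changing bonds at the transition state, and where along the path does that transition state lie?

Answer: The forecaster thought that coordination of O2 to B1 should already leave C9 strongly positive, within reach of the hydrides on a negatively charged boron.

As drawn, from left to right, this step is a hydride shift from boron to carbon in the Lewis adduct of a borane and a carbonyl compound.

Read off the drawing, the left side has C9 joined by a double bond to O2, and O2 joined to B1, with a formal plus charge on O2 and a formal minus charge on B1. B1 carries three hydrogens, one of them the named H1. C9 carries one hydrogen of its own and the branch carbon, and that branch carbon bears a methyl group and a furan ring. On the right side C9 has taken up H1, C9-O2 is a single bond, B1 keeps two hydrogens, and no formal charge remains. So H1-C9 forms and B1-H1 breaks, and these are the two bonds drawn as changing.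

The forecaster pictured H1 swinging over to C9, with the carbon-oxygen double bond collapsing to a single bond and the dative bond between boron and oxygen becoming a normal covalent one. The forecaster judged that the furan ring should offer no stabilization that would slow the step, supposing that the saturated branch carbon should keep it only weakly conjugated with the carbonyl group, when in fact that carbon rules out such conjugation altogether. It reasoned that the methyl group should raise the barrier slightly through inductive donation toward C9. The forecaster argued that the activated adduct and the strong driving force of the new carbon-hydrogen and boron-oxygen bonds should make the hydride transfer easy. It reasoned that the bent hydride trajectory should still demand some barrier. The forecaster concluded that the transition state should be early. It expected the breaking B1-H1 bond to be stretched only modestly beyond its normal length. It expected the forming H1-C9 bond to be still long at that point.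

The calculation comes next, with the height of the barrier as the opening question. The level is ωB97M-V/def2-TZVP//B3LYP-D3(BJ)/def2-SVP in the gas phase and the energies are given in free energy (harmonic, 1 M), unless something else is named; a barrier is counted from the minimum at the reactant end of the path. For this step the calculation gives a barrier in free energy (harmonic, 1 M) above the minimum at the reactant end of the path at ωB97M-V/def2-TZVP//B3LYP-D3(BJ)/def2-SVP in the gas phase that comes to 12.5 kcal/mol. The blind forecast of 8.0 kcal/mol for the barrier in free energy (harmonic, 1 M) above the minimum at the reactant end of the path at ωB97M-V/def2-TZVP//B3LYP-D3(BJ)/def2-SVP in the gas phase lies 4.5 kcal/mol under the calculated value. The full step carries a reaction energy in free energy (harmonic, 1 M) between the minima at the two ends of the path at ωB97M-V/def2-TZVP//B3LYP-D3(BJ)/def2-SVP in the gas phase that comes to -35.9 kcal/mol.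

Turning to the geometry, the new carbon-hydrogen contact comes out with an H1-C9 distance of 2.10 Å at the transition state, against an H1-C9 distance of 1.10 Å at the product end of the path. The blind forecast of 1.48 Å for H1-C9 at the transition state is 0.62 Å shorter than the calculated value. The bond that gives up H1 shows a B1-H1 distance of 1.23 Å at the reactant end of the path and a B1-H1 distance of 1.24 Å at the transition state. The forecast of 1.33 Å for B1-H1 is 0.09 Å longer than the calculated value and counts as a hit.

Bond orders and charges give the remaining view of this structure. The bond orders are of Wiberg's kind, in the IAO basis and the charges are IAO charges, at B3LYP-D3(BJ)/def2-SVP. Across the two bonds drawn as changing, the calculation has H1-C9 with a bond order of 0.06 at the transition state and B1-H1 with a bond order of 0.88. Around O2 the optimised structure shows C9-O2 with a bond order of 1.54 and B1-O2 with a bond order of 0.54.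

The charges, atom by atom, start with a charge of -0.25 e on B1 at the reactant end of the path and a charge of -0.20 e on B1 at the transition state. Beside these stand a charge of 0.29 e on C9 at the reactant end of the path and a charge of 0.33 e on C9 at the transition state. For the migrating hydrogen the pair is a charge of -0.06 e on H1 at the reactant end of the path and a charge of -0.02 e on H1 at the transition state.

H1-C9 stands at 6% of its change in bond order, and B1-H1 stands at 10% of its change in bond order. On average the two forming and breaking bonds stand at 8% of their change in bond order, with a synchronicity of 0.75 at the transition state. At the transition state, B1-H1 and H1-C9 are about equally far along, and the path has a single stage. What remains is the position of the transition state on the path: the blind forecast that the transition state would be early holds: the transition state is early.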